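In `N#CC[N:1]=[N+:5]=[N-:3].C[C:8](C)=[CH:6]C1CC1>>C[C:8]1(C)[N:1](CC#N)[N:5]=[N:3][C@@H:6]1C1CC1` the bonds to be made are N1-C8 and N3-C6. N1 is the azide nitrogen bonded to the methylene that bears the cyano group, N3 is the terminal nitrogen, and C8 and C6 are the two carbons of the alkene. N1-N5 and C8-C6 each drops to a single bond, and a ring of five atoms closes: C8, N1, N5, N3, C6.

The second reaction keeps the azide `N#CC[N:1]=[N+:5]=[N-:3]` and takes `CCO[CH:6]=[C:8](C)C` in place of `C[C:8](C)=[CH:6]C1CC1`. Both alkenes carry two methyl groups on C8. The one thing that differs is the group on C6, ethoxy in one member and cyclopropyl in the other, and C6 is itself an atom that gains a bond. What has to be known? Does the swap alter the barrier at all, and by how much? Does it reach N3-C6, the bond at the changed carbon, and does it reach N1-C8 at the other end of the alkene? Does it show in the charges?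

The barrier needs a convention: here the level is ωB97M-V/def2-TZVP//B3LYP-D3(BJ)/def2-SVP in the gas phase, energies are told in electronic energy and a barrier is measured from the separated molecules, save where something else is named. In the calculation, going from the ethoxy member to the cyclopropyl member lowers the barrier in electronic energy above the separated molecules at ωB97M-V/def2-TZVP//B3LYP-D3(BJ)/def2-SVP in the gas phase by 1.2 kcal/mol, from 20.6 kcal/mol to 19.4 kcal/mol. Does the gap stay when the energies come from the geometry's own method? The barrier in electronic energy above the separated molecules at B3LYP-D3(BJ)/def2-SVP in the gas phase for the ethoxy member, 13.2 kcal/mol, and that for the cyclopropyl member, 12.8 kcal/mol, are about the same.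

Now the transition states, each examined in turn. The charges are IAO charges and the bond orders are of Wiberg's kind, in the IAO basis, at B3LYP-D3(BJ)/def2-SVP. Where on the path does each one sit? The transition state is early in both members. The changed group stands on C6, and the bond to ask about is N3-C6, then N1-C8. How long are they? The two members are about the same in the N1-C8 distance, the N3-C6 distance and the charge on N1, all at the transition state. Set out member by member, N1-C8 at the transition state of the ethoxy member, 2.21 Å, is longer than N3-C6, 2.16 Å, and N1-C8 at the transition state of the cyclopropyl member, 2.24 Å, is longer than N3-C6, 2.14 Å.

What, then, does C6 itself carry? The charge on C6 at the transition state of the ethoxy member, 0.05 e, is more positive than that at the transition state of the cyclopropyl member, -0.14 e. And C8, its neighbour in the alkene? The charge on C8 at the transition state of the ethoxy member, 0.06 e, is more negative than that at the transition state of the cyclopropyl member, 0.09 e. Where does the step end? The reaction energy in electronic energy between the separate, relaxed molecules of the two sides at ωB97M-V/def2-TZVP//B3LYP-D3(BJ)/def2-SVP in the gas phase for the ethoxy member, -35.1 kcal/mol, and that for the cyclopropyl member, -34.2 kcal/mol, are about the same. One atom remains to be checked, N3, the nitrogen that bonds to C6: the charge on N3 at the transition state of the ethoxy member, -0.20 e, is more negative than that at the transition state of the cyclopropyl member, -0.15 e. Does the charge on N3 go along with the barrier here?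

In this pair the lower barrier in electronic energy above the separated molecules at ωB97M-V/def2-TZVP//B3LYP-D3(BJ)/def2-SVP in the gas phase goes with the less negative charge on N3 at the transition state.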